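The forecaster thought of the lactone bridge straight away. The step as drawn runs `O=[N+]([O-])[C@@H]1[C@H](C2CC2)[C@@H:3]2[CH:8]=[CH:6][C@H:2]1[C:9](=O)[O:1]2>>O=[C:9]=[O:1].O=[N+]([O-])[C@@H]1[C@H](C2CC2)[CH:3]=[CH:8][CH:6]=[CH:2]1`. As drawn, from left to right, this step is a retro-Diels-Alder loss of carbon dioxide from the bicyclic adduct of a 2-pyrone and an alkene.

Read the left side atom by atom. The six-membered ring runs through C2, C6, C8 and C3, then through two saturated carbons back to C2. One of those two carries the nitro group and stands next to C2; the other carries the cyclopropyl group and stands next to C3. C6-C8 is the one double bond in that ring. The lactone unit bridges the ring: C2 is bonded to the carbonyl carbon C9, C3 is bonded to the ring oxygen O1, and O1 is bonded to C9. The right side shows carbon dioxide and a six-membered ring with two double bonds, still holding both substituents. So C2-C9 and C3-O1 break. C2-C6 rises to a double bond, C8-C3 rises to a double bond, C6-C8 drops to a single bond, and O1-C9 rises to a double bond in carbon dioxide.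

The forecaster reasoned that the release of so stable a small molecule should give the step a strong driving force. The forecaster also expected the new conjugated diene to add to that push. It reasoned that both bridge bonds would have to stretch a long way before the new double bonds could take over. It expected the carbon-oxygen bond, the more polar of the two, to stretch further than the carbon-carbon bond. Both distances should lie beyond a normal bond and short of separation. The forecaster judged that the nitro and cyclopropyl groups should have a small effect on the barrier, since neither would conjugate with the new double bonds. The forecaster concluded that the transition state should sit central on the path. The forecaster guessed one figure for the barrier and one for each of the two distances.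

Now to the computed path. Its saddle point carries a single imaginary frequency of 472i cm-1, and the path has a single stage.

Start with the carbon end of the bridge, where the optimised structures have C2-C9 at 1.53 Å at the reactant end of the path and C2-C9 at 1.79 Å at the transition state. The forecast of 2.10 Å for C2-C9 was 0.31 Å too long. At the oxygen end of the bridge, the path has C3-O1 at 1.45 Å at the reactant end of the path and C3-O1 at 2.21 Å at the transition state. The forecast of 2.20 Å for C3-O1 was 0.01 Å too short, which counts as a hit.

Distances tell only part of what a chemist wants from a saddle point, so bond orders come next. Bond orders are Wiberg bond orders in the IAO basis and charges are IAO charges, at B3LYP-D3(BJ)/def2-SVP. The bond order of C3-O1 at the transition state, 0.25, is smaller than that of C2-C9, 0.59. C2-C9 has made 36% of its change in bond order at the transition state, while C3-O1 has made 72% of its change in bond order. At the transition state, C3-O1 is further along than C2-C9. In the motion across the saddle point, of the stretching of the two breaking bonds in the imaginary mode, C2-C9 makes up 60%.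

The ring bonds belong in the same snapshot, which has C2-C6 with a bond order of 1.25 at the transition state, C8-C3 with a bond order of 1.45 and C6-C8 with a bond order of 1.44. Inside the departing fragment the calculation has O1-C9 with a bond order of 1.51. The bridge oxygen carries -0.34 e on O1 at the reactant end of the path and -0.45 e on O1 at the transition state.

Averaging over the bridge, the two breaking bonds have made 54% of their change in bond order on average, with a synchronicity of 0.67 at the transition state. That brings up where the saddle point stands on the path: the blind forecast that the transition state would be central holds: the saddle point is central.

That leaves the energy. Unless something else is named, an energy here is an electronic energy at ωB97M-V/def2-TZVP on geometries from B3LYP-D3(BJ)/def2-SVP in the gas phase, and a barrier is counted from the reactant at its lowest located minimum. For the overall balance of the step, the calculation has a reaction energy of -3.7 kcal/mol in electronic energy between the separate, relaxed molecules of the two sides at ωB97M-V/def2-TZVP//B3LYP-D3(BJ)/def2-SVP in the gas phase.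

Two further calculations change the surroundings of the molecule. Going from the gas phase to a conductor-like polarizable continuum model of acetonitrile at B3LYP-D3(BJ)/def2-SVP, in electronic energy, lowers the barrier, counted from the reactant at its lowest located minimum, by 2.2 kcal/mol. Going from the gas phase to a conductor-like polarizable continuum model of toluene at B3LYP-D3(BJ)/def2-SVP, in electronic energy, lowers the barrier, counted from the reactant at its lowest located minimum, by 1.2 kcal/mol.

As for the height of the climb, on the geometries optimised at B3LYP-D3(BJ)/def2-SVP, the saddle point's and those of the minima on both sides, the barrier in electronic energy above the reactant at its lowest located minimum in the gas phase comes to 30.7 kcal/mol at B3LYP-D3(BJ)/def2-SVP, 34.7 kcal/mol at ωB97X-D/6-311+G(d,p), 38.0 kcal/mol at ωB97X-D/def2-SVP, 35.7 kcal/mol at ωB97X-D/def2-TZVP and 37.6 kcal/mol at ωB97M-V/def2-TZVP. The blind forecast of 33.0 kcal/mol for the barrier in electronic energy above the reactant at its lowest located minimum at ωB97M-V/def2-TZVP//B3LYP-D3(BJ)/def2-SVP in the gas phase was 4.6 kcal/mol too low.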